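The ring of atoms in which the bonds change has six members at the saddle point of `C[c:1]1o[c:2](C)[cH:4][cH:5]1.C1CC([CH:9]=[O:8])C1>>C[C@@:1]12O[C@@:2](C)([CH:4]=[CH:5]1)[O:8][C@H:9]2C1CCC1`: C1, C5, C4, C2, O8 and C9, in an endo arrangement with cyclobutyl as the reference group. As drawn, from left to right, this step is a hetero-Diels-Alder reaction of a diene with a heterodienophile. Read from the drawn structures, two bonds form, C1-C9 and C2-O8, each joining a methyl-bearing ring carbon of `C[c:1]1[cH:5][cH:4][c:2](C)o1` to one end of the carbonyl group of `[O:8]=[CH:9]C1CCC1`. C9-O8 drops to a single bond. C5-C4 rises to a double bond, while C1-C5 and C4-C2 drop to single bonds. The ring oxygen remains as a bridge between C1 and C2 in `C[C@@]12C=C[C@@](C)(O1)[C@H](C1CCC1)O2`.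

The saddle point and the minima on both sides were optimised at B3LYP-D3(BJ)/def2-SVP, and every other level in this discussion is a single point on those geometries. How high is the barrier on these structures, what reaction energy belongs to them, and how far do the numbers differ from level to level? The setting, unless another is named: electronic energy, B3LYP-D3(BJ)/def2-SVP, the gas phase, with a barrier measured from the separated molecules. For this step the calculation arrives at a barrier of 19.7 kcal/mol above the separated molecules, in electronic energy at B3LYP-D3(BJ)/def2-SVP in the gas phase.

Among the single points, the series opens with a barrier of 28.7 kcal/mol above the separated molecules, in electronic energy at B3LYP/def2-SVP//B3LYP-D3(BJ)/def2-SVP in the gas phase. The next entry is a barrier of 23.7 kcal/mol above the separated molecules, in electronic energy at B3LYP-D3(BJ)/def2-TZVP//B3LYP-D3(BJ)/def2-SVP in the gas phase. Another single point supplies a barrier of 20.4 kcal/mol above the separated molecules, in electronic energy at ωB97X-D/def2-SVP//B3LYP-D3(BJ)/def2-SVP in the gas phase. The series continues with a barrier of 20.8 kcal/mol above the separated molecules, in electronic energy at ωB97M-V/def2-TZVP//B3LYP-D3(BJ)/def2-SVP in the gas phase. It closes with a barrier of 21.0 kcal/mol above the separated molecules, in electronic energy at M06-2X/6-311+G(d,p)//B3LYP-D3(BJ)/def2-SVP in the gas phase.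

Now the reaction energies, taken between the relaxed minima. The optimised structures give a 3.9 kcal/mol reaction energy between the separate, relaxed molecules of the two sides, in electronic energy at B3LYP-D3(BJ)/def2-SVP in the gas phase. The single points begin with a 13.0 kcal/mol reaction energy between the separate, relaxed molecules of the two sides, in electronic energy at B3LYP/def2-SVP//B3LYP-D3(BJ)/def2-SVP in the gas phase. Next comes an 8.9 kcal/mol reaction energy between the separate, relaxed molecules of the two sides, in electronic energy at B3LYP-D3(BJ)/def2-TZVP//B3LYP-D3(BJ)/def2-SVP in the gas phase. The series goes on to a -0.9 kcal/mol reaction energy between the separate, relaxed molecules of the two sides, in electronic energy at ωB97X-D/def2-SVP//B3LYP-D3(BJ)/def2-SVP in the gas phase. Then stands a -1.3 kcal/mol reaction energy between the separate, relaxed molecules of the two sides, in electronic energy at ωB97M-V/def2-TZVP//B3LYP-D3(BJ)/def2-SVP in the gas phase. The last entry is a -0.5 kcal/mol reaction energy between the separate, relaxed molecules of the two sides, in electronic energy at M06-2X/6-311+G(d,p)//B3LYP-D3(BJ)/def2-SVP in the gas phase.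

What remains is the shift of each barrier against the geometry's own level, taken in the same order. Beginning with the dispersion term, at B3LYP-D3(BJ)/def2-SVP, in electronic energy, the D3(BJ) dispersion term lowers the barrier, counted from the separated molecules, by 9.0 kcal/mol. Next, with B3LYP-D3(BJ)/def2-SVP as the reference, B3LYP-D3(BJ)/def2-TZVP//B3LYP-D3(BJ)/def2-SVP gives a barrier, counted from the separated molecules, that is 4.0 kcal/mol higher, in electronic energy in the gas phase. For the following single point, with B3LYP-D3(BJ)/def2-SVP as the reference, ωB97X-D/def2-SVP//B3LYP-D3(BJ)/def2-SVP moves the barrier, counted from the separated molecules, by no more than 0.7 kcal/mol, in electronic energy in the gas phase: the two values count as about the same. Then, with B3LYP-D3(BJ)/def2-SVP as the reference, ωB97M-V/def2-TZVP//B3LYP-D3(BJ)/def2-SVP gives a barrier, counted from the separated molecules, that is 1.1 kcal/mol higher, in electronic energy in the gas phase. Finally, with B3LYP-D3(BJ)/def2-SVP as the reference, M06-2X/6-311+G(d,p)//B3LYP-D3(BJ)/def2-SVP gives a barrier, counted from the separated molecules, that is 1.3 kcal/mol higher, in electronic energy in the gas phase.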